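What does the step `C[C:6]([CH3:4])=[CH:10][N-:3][N+:9]#[C:1]C(F)F>>C[C:6](=[CH2:4])/[CH:10]=[N:3]\[N:9]=[CH:1]\C(F)F` do to its bonds, and what does the calculation give for it?

On the left, C6 carries two methyl groups, one of which is C4 with its hydrogen H4, and C6 is joined by a double bond to C10, which holds one hydrogen and is bonded to N3. N3 bears the formal negative charge and N9 the formal positive charge, and N9 is joined by a triple bond to C1, which carries a difluoromethyl group and no hydrogen.

As drawn, from left to right, this step is a [1,6] shift of hydrogen from a methyl group, cis to the dipole on the far carbon of the vinyl group, to the nitrile carbon of an N-vinyl nitrile imine, giving an azine. This shift is one of two rival steps of this nitrile imine, and this calculation does not show it to beat the other, ring closure to a 4H-pyrazole.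

The product, `[CH2:4]=[C:6](C)/[CH:10]=[N:3]\[N:9]=[CH:1]\C(F)F`, has no formal charges as drawn, and its chain runs from C4 through C6, C10, N3 and N9 to C1. The new bond is H4-C1, and H4-C4 is the bond that breaks, as H4 passes from C4 to C1. C4 ends as a methylene end, and C4-C6 rises to a double bond. C6-C10 drops to a single bond, and C10-N3 rises to a double bond. The triple bond of the dipole is drawn as a double bond on the right, where C1 carries the former H4 beside the difluoromethyl group.

The geometries come from B3LYP-D3(BJ)/def2-SVP and stay the same at both levels; electronic energies in the gas phase are used throughout; a reaction energy is the difference between the reactant and the product, each at its lowest located minimum. At B3LYP-D3(BJ)/def2-SVP this step's reaction energy is -22.1 kcal/mol; at ωB97M-V/def2-TZVP it is -27.7 kcal/mol: the reaction energy shifts by -5.6 kcal/mol. Among the 99 steps counted for this class, the median shift is -7.2 kcal/mol and eight of ten fall between -8.6 kcal/mol and -5.9 kcal/mol; this step is among those counted and lies over that span. As to a further step of the class, the estimate of the reaction energy at ωB97M-V/def2-TZVP is the value at B3LYP-D3(BJ)/def2-SVP less 7.2 kcal/mol, usually to within 1.4 kcal/mol, as far as that span reaches from the median; the margin tells how well the one level can stand in for the other in this class, not how accurate either is. For this step the rule yields -22.1 kcal/mol less 7.2 kcal/mol, that is -29.3 kcal/mol, against -27.7 kcal/mol at ωB97M-V/def2-TZVP, 1.6 kcal/mol away, outside the margin; if the 7.2 kcal/mol is left out, the gap comes to 5.6 kcal/mol.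

How often such an estimate holds was counted on some computed cases of the class; for further cases it may hold less often.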